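The forecaster could see the structures, the bonds that change, the level, the medium and what was asked, and it saw no number of the calculation. Here is the step as drawn: `N#Cc1ccc[c:7]([S@+:2]([CH2-:8])[CH2:4][CH3:6])c1>>N#Cc1ccc[c:7]([S:2][CH3:8])c1.[CH2:4]=[CH2:6]`. As drawn, from left to right, this step is an alpha',beta elimination of a free sulfonium ylide over five centres, the ylide carbon taking the beta hydrogen, giving an alkene and a sulfide.

Reading the drawing: S2 carries a formal positive charge and holds three carbons, C7 of the ring, C4 of the ethyl group and the carbanion carbon C8, which has the formal negative charge. The ring also bears a cyano group. H6 stands on C6, the terminal carbon of the ethyl group. H6-C8 forms, H6-C6 breaks and C4-S2 breaks. C6-C4 rises to a double bond, and S2 ends up as a neutral sulfide carrying a new methyl group.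

The forecaster reasoned that C8 would act as an internal base and reach over to H6. It thought the proton transfer and the cleavage of C4-S2 would stay coupled in a single step. The forecaster argued that the charge on C8 should be shared with the positive sulfur. It expected the aryl ring with its cyano group to pull further electron density through the sulfur and stabilise the ylide, which would raise the barrier somewhat. The forecaster judged that losing a neutral sulfide from a positive sulfur should be a strongly favourable fragmentation. The forecaster inferred its barrier from the balance between a stabilised but still reactive base and an easy cleavage. At the transition state it expected C4-S2 to be clearly stretched but not yet gone. It reasoned that the charge at sulfur should hold C4 until the developing pi bond could take over. It guessed a length for C4-S2, and it guessed one for the forming H6-C8. The forecaster concluded that the transition state should be central.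

Time for the calculation. What follows is electronic energy at ωB97M-V/def2-TZVP on geometries from B3LYP-D3(BJ)/def2-SVP in the gas phase, with each barrier counted from the minimum at the reactant end of the path, wherever nothing else is named. Now the height of the step. One set of structures, the saddle point and the minima on both sides as optimised at B3LYP-D3(BJ)/def2-SVP, gives a barrier in electronic energy above the minimum at the reactant end of the path in the gas phase of 12.4 kcal/mol at B3LYP-D3(BJ)/def2-SVP, 13.5 kcal/mol at B3LYP-D3(BJ)/6-31G(d), 17.3 kcal/mol at PBE0-D3(BJ)/def2-TZVP, 16.7 kcal/mol at ωB97X-D/def2-SVP and 20.7 kcal/mol at ωB97M-V/def2-TZVP. The blind forecast of 23.0 kcal/mol for the barrier in electronic energy above the minimum at the reactant end of the path at ωB97M-V/def2-TZVP//B3LYP-D3(BJ)/def2-SVP in the gas phase lies 2.3 kcal/mol over the calculated value. Across the whole step the calculation has a reaction energy of -30.8 kcal/mol between the minima at the two ends of the path, in electronic energy at ωB97M-V/def2-TZVP//B3LYP-D3(BJ)/def2-SVP in the gas phase.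

Now the geometry, one bond at a time. Start with the bond to sulfur, which runs from a C4-S2 distance of 1.86 Å at the reactant end of the path to a C4-S2 distance of 2.30 Å at the transition state. The forecast of 2.30 Å for C4-S2 is exactly the calculated value and counts as a hit. The carbon giving up H6 runs from an H6-C6 distance of 1.10 Å at the reactant end of the path to an H6-C6 distance of 1.21 Å at the transition state. On the receiving side, the path ends with an H6-C8 distance of 1.10 Å at the product end of the path, and the transition state carries an H6-C8 distance of 1.74 Å at the transition state. The forecast of 1.40 Å for H6-C8 is 0.34 Å shorter than the calculated value. Side by side, H6-C8 at the transition state, 1.74 Å, is longer than H6-C6, 1.21 Å.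

Now the bonding. Bond orders are Wiberg bond orders in the IAO basis and charges are IAO charges, at B3LYP-D3(BJ)/def2-SVP. The three bonds that form or break stand as H6-C8 with a bond order of 0.25 at the transition state, H6-C6 with a bond order of 0.70 and C4-S2 with a bond order of 0.44. Alongside them the structure shows C6-C4 with a bond order of 1.25 and S2-C7 with a bond order of 0.99. On the charge side, the ylide carbon shows C8 with a charge of -0.81 e at the reactant end of the path and C8 with a charge of -0.65 e at the transition state. Sulfur shows S2 with a charge of 0.74 e at the reactant end of the path and S2 with a charge of 0.51 e at the transition state.

For the path as a whole, the path runs in one stage. Along the path H6-C6 and H6-C8 change together. Progress, bond by bond: H6-C8 stands at 26% of its change in bond order at the transition state, H6-C6 stands at 27% of its change in bond order and C4-S2 stands at 49% of its change in bond order. On average the three forming and breaking bonds stand at 34% of their change in bond order. At the transition state, C4-S2 is further along than H6-C8. On the shape of the transition state as a whole, the blind forecast that the transition state would be central does not hold: the saddle point is early.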